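`[CH2:2]=[S+:4][O-:8].C/[CH:6]=[CH:5]\CO>>C[C@H:6]1[O:8][S:4][CH2:2][C@H:5]1CO`

`[CH2:2]=[S+:4][O-:8].C/[CH:6]=[CH:5]\c1ccncc1>>C[C@@H:6]1[O:8][S:4][CH2:2][C@@H:5]1c1ccncc1`

Taken from left to right as drawn, each of the two reactions is a 1,3-dipolar cycloaddition of a sulfine (a thiocarbonyl oxide) to an alkene.

The one change between the two reactions is a single group: a hydroxymethyl group in the hydroxymethyl member, a 4-pyridyl ring in the 4-pyridyl member. The left-hand side of each reaction has two separate molecules. One is the sulfine, the same in both members: its methylene carbon C2 is double-bonded to S4, and S4 carries O8, with a positive formal charge on S4 and a negative one on O8. The other is an alkene with its double bond between C5 and C6 and a methyl group on C6. The right-hand side of each reaction is one molecule, a saturated ring of five atoms running C2, S4, O8, C6, C5 and back to C2, with neither formal charge left. The two reactions make the same changes. C2-C5 and O8-C6 are new bonds. C2-S4 drops to a single bond, and C5-C6 drops to a single bond. The varied group stands directly on C5, an atom whose bonds change: on the left-hand side at one end of the alkene double bond, and on the right-hand side on the ring carbon bonded to C2 and C6.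

One definition serves both members: right-hand side less left-hand side, taken between the separate, relaxed molecules of the two sides; reactants and products keep the structures optimised at B3LYP-D3(BJ)/def2-SVP, at whichever level their energy is computed; the four reaction energies are electronic energies, computed for the gas phase; lower means further towards the negative; at 1.0 kcal/mol or less apart, two reaction energies are too close to call.

For the reaction energy at B3LYP/def2-SVP the calculation returns -40.7 kcal/mol for the hydroxymethyl member and -38.3 kcal/mol for the 4-pyridyl member; the difference comes to 2.4 kcal/mol, and the lower value belongs to the hydroxymethyl member.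

The hydroxymethyl member's reaction energy at B3LYP-D3(BJ)/def2-SVP amounts to -47.6 kcal/mol, the 4-pyridyl member's to -46.4 kcal/mol; the two differ by 1.2 kcal/mol, with the hydroxymethyl member the lower.

The 4-pyridyl member's reaction energy less the hydroxymethyl member's equals the energy of an exchange on paper, in which the 4-pyridyl member's reaction runs forwards and the hydroxymethyl member's backwards.

The step from B3LYP/def2-SVP to B3LYP-D3(BJ)/def2-SVP changes the reaction energy of the hydroxymethyl member by -6.9 kcal/mol and that of the 4-pyridyl member by -8.1 kcal/mol; the difference between the two changes by 1.2 kcal/mol, from +2.4 kcal/mol to +1.2 kcal/mol.

For 495 counted pairs from 378 reactions of the class, this change of level shifts a reaction energy by 9.3 kcal/mol and the difference within a pair by 0.5 kcal/mol, median sizes; in eight pairs out of ten the difference changes by at most 1.2 kcal/mol; of 386 pairs with a lower member at B3LYP/def2-SVP, that member is still the lower at B3LYP-D3(BJ)/def2-SVP in 357, the other one in none, and the call is too close in 29; the pairs counted for the class include this pair.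

In the case of one more pair from this class, take the difference as it stands at B3LYP/def2-SVP and use that value at B3LYP-D3(BJ)/def2-SVP: eight pairs out of ten stay within 1.2 kcal/mol; the ranking is kept in 357 of 386 ranked pairs; single reaction energies are shifted at least twice as much, 9.3 kcal/mol against 0.5 kcal/mol in the median; whether either level is right in itself, these counts do not say.

This pair's own difference changes by 1.2 kcal/mol between the two settings, within the rule's 1.2 kcal/mol; the hydroxymethyl member stays the lower member, at B3LYP/def2-SVP and at B3LYP-D3(BJ)/def2-SVP.

How often such an estimate holds was counted on some computed cases of the class; for further cases it may hold less often.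

Oxidised sulfur needs a larger basis than def2-SVP. B3LYP-D3(BJ)/def2-SVP puts the reaction energies too low: on the same geometries ωB97M-V/def2-TZVP gives -39.5 kcal/mol for the hydroxymethyl member and -38.2 kcal/mol for the 4-pyridyl member.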